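Here is the problem for the board: `C[O:9][C:3](C)(C)[C:2](C)(N)[C:8]#N>>C[C:2](N)=[C:3](C)C.C[O:9][C:8]#N`. How high is the barrier above the reactant, and which of O9-C8 and C2-C8 is further along at the transition state? We want the answer in the following convention. The energies are electronic energies at B3LYP-D3/TZVP in the gas phase, each side as the set optimised it, each molecule on its own: the energies and the saddle point come from the RGD1 data set, which assigned the saddle point to this reaction with a trained classifier and reports no path followed from it at a DFT level. Ours are the bond orders (Wiberg, IAO basis) and the IAO charges, at B3LYP-D3(BJ)/def2-SVP on the set's geometries.

We read the structures. In the reactant `C[O:9][C:3](C)(C)[C:2](C)(N)[C:8]#N`, the methoxy oxygen O9 sits on C3, the cyano carbon C8 sits on the neighbouring C2, and C2 also bears an amino group and a methyl group. The products are `C[C:2](N)=[C:3](C)C` and `C[O:9][C:8]#N`. So C3-O9 breaks, C2-C8 breaks, and O9-C8 forms, while C3-C2 rises to a double bond. The four reacting atoms C2, C3, O9 and C8 form a ring of four at the saddle point.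

What do the distances in that ring look like? The optimised saddle point shows 1.51 Å for O9-C8 and 1.61 Å for C2-C8 and 2.03 Å for C3-O9 at the transition state. How much bonding does each of the two breaking bonds keep there? On that point, the bond order of C3-O9 at the transition state, 0.34, is smaller than that of C2-C8, 0.76.

Now the question that was asked of the cyano carbon, which gives up one partner and takes another. How large is each bond's share of its change? In the bond orders, O9-C8 has made 61% of its change in bond order at the transition state, and C2-C8 has made 24% of its change in bond order. For the methoxy side we add that C3-O9 has made 64% of its change in bond order.

How high does all this stand? The calculation gives a 65.2 kcal/mol barrier above the reactant. And the energy balance of the whole step? The computed value is a reaction energy of 24.0 kcal/mol. For the back reaction that comes with a reverse barrier of 41.2 kcal/mol above the separate products.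

The answer: a barrier of 65.2 kcal/mol above the reactant at B3LYP-D3/TZVP; O9-C8 further along than C2-C8 at the transition state.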